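`[H]/N=C(\C[CH:8](C)C)[C:6](=O)[OH:1]`

Two bonds have to be made, C8-C6 and O1-H8, and two have to be broken, C8-H8 and C6-O1. The reactant `[H]/N=C(\CC(C)C)C(=O)O`, with labels `[H]/N=C(\C[CH:8](C)C)[C:6](=O)[OH:1]`, carries a carboxylic acid group on the imine carbon; C6 is the acid carbon and O1 its hydroxyl oxygen. On the other side of the imine carbon a methylene group leads to C8, a carbon with two methyl groups and the hydrogen H8. C8 and C6 are thus linked through two carbon atoms, so a new bond between them closes a ring of four carbons, as drawn in the product `[H]/N=C1\C[C:8](C)(C)[C:6]1=O`. The hydroxyl group O1 leaves C6 and takes H8 from C8, which gives water, `O`, as the second product. The carbonyl oxygen stays on C6, and the imine stays as it is drawn.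

At the saddle point the reacting atoms C8, H8, O1 and C6 form a ring of four atoms. The saddle point and the minima on both sides of it were optimised at B3LYP-D3(BJ)/def2-SVP in the gas phase; each further level enters as a single point on those structures.

How high is the barrier of such an exchange of four bonds in one step? By how much does the number differ when another level evaluates the optimised structures? What does the closure of the ring with loss of water cost between the two minima?

As a convention for what comes next, energies are given in electronic energy at B3LYP-D3(BJ)/def2-SVP in the gas phase, unless something else is named, and a barrier is counted from the minimum at the reactant end of the path.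

The shifts come before the barriers. For the Minnesota level, in electronic energy in the gas phase, the change from B3LYP-D3(BJ)/def2-SVP to M06-2X/def2-TZVP//B3LYP-D3(BJ)/def2-SVP raises the barrier, counted from the minimum at the reactant end of the path, by 3.5 kcal/mol. For the range-separated level that is taken next, in electronic energy in the gas phase, the change from B3LYP-D3(BJ)/def2-SVP to ωB97M-V/def2-TZVP//B3LYP-D3(BJ)/def2-SVP raises the barrier, counted from the minimum at the reactant end of the path, by 1.8 kcal/mol.

With the shifts stated, the absolute values are set side by side in the same order of levels: the barrier in electronic energy above the minimum at the reactant end of the path in the gas phase, always with the saddle point and the minima on both sides as optimised at B3LYP-D3(BJ)/def2-SVP, comes to 87.8 kcal/mol at B3LYP-D3(BJ)/def2-SVP, 91.3 kcal/mol at M06-2X/def2-TZVP and 89.6 kcal/mol at ωB97M-V/def2-TZVP.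

The reaction energies are taken apart from the barriers, again level by level. At the geometry's own level the computed balance of the step is a reaction energy in electronic energy between the minima at the two ends of the path at B3LYP-D3(BJ)/def2-SVP in the gas phase that comes to 30.1 kcal/mol. The single points on the two minima yield a reaction energy in electronic energy between the minima at the two ends of the path at M06-2X/def2-TZVP//B3LYP-D3(BJ)/def2-SVP in the gas phase that comes to 29.0 kcal/mol. The remaining level assigns the step a reaction energy in electronic energy between the minima at the two ends of the path at ωB97M-V/def2-TZVP//B3LYP-D3(BJ)/def2-SVP in the gas phase that comes to 27.5 kcal/mol.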